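`C=C[N:6]=[N+:8]=[N-:9].COc1cccc([C:3]#[CH:2])c1`

On the azide, a vinyl group sits on N6. N8 stands in the middle of the chain with a formal positive charge, and N9 at the free end carries a formal negative charge. On the alkyne, C3 bears a meta-methoxyphenyl ring and C2 bears a hydrogen. The reaction as drawn is `C=C[N:6]=[N+:8]=[N-:9].COc1cccc([C:3]#[CH:2])c1>>C=C[n:6]1[n:8][n:9][c:3](-c2cccc(OC)c2)[cH:2]1`.

The step drawn here, read from left to right, is a 1,3-dipolar cycloaddition of an azide to an alkyne.

Which bonds are new? N6-C2 and N9-C3 form in the same step. The product carries a five-membered ring. The vinyl group stays on N6, and the aryl ring stays on C3, now next to N9.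

How high should the climb be, judged from the structures alone? One would expect neither partner to be strongly activated. The forecaster reasoned that the vinyl group should couple weakly to the azide. It reasoned that the methoxy group at the meta position should act as a mild inductive withdrawer. The forecaster judged that the frontier-orbital gap should stay large. It expected the step to pay for bending the linear azide and the linear alkyne. The aryl ring should also have to turn partly out of conjugation.

And what should the step give back? The forecaster reasoned that two new bonds and an aromatic five-membered ring should outweigh the triple bond and the azide's cumulated system. It expected the aryl group to conjugate with the new ring.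

Now the calculation. Unless the sentence names something else, read every energy as electronic energy at ωB97M-V/def2-TZVP on geometries from B3LYP-D3(BJ)/def2-SVP in the gas phase and every barrier as measured from the separated molecules. At the transition state the reacting atoms form a ring of five atoms. In the calculation, the climb to that saddle point is a 21.5 kcal/mol barrier above the separated molecules, in electronic energy at ωB97M-V/def2-TZVP//B3LYP-D3(BJ)/def2-SVP in the gas phase. As for the height of the climb, the blind forecast of 25.0 kcal/mol for the barrier in electronic energy above the separated molecules at ωB97M-V/def2-TZVP//B3LYP-D3(BJ)/def2-SVP in the gas phase came out 3.5 kcal/mol too high.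

What do other levels give on the same structures? On the geometries optimised at B3LYP-D3(BJ)/def2-SVP, the saddle point's and those of the minima on both sides, the barrier in electronic energy above the separated molecules in the gas phase comes to 15.2 kcal/mol at B3LYP-D3(BJ)/def2-SVP, 14.3 kcal/mol at B3LYP-D3(BJ)/6-31G(d), 19.9 kcal/mol at M06-2X/6-31G(d), 24.2 kcal/mol at M06-2X/def2-TZVP and 21.5 kcal/mol at ωB97M-V/def2-TZVP.

How far does each level move the barrier away from the level of the geometries? First, in electronic energy in the gas phase, the change from B3LYP-D3(BJ)/def2-SVP to B3LYP-D3(BJ)/6-31G(d)//B3LYP-D3(BJ)/def2-SVP moves the barrier, counted from the separated molecules, by 0.9 kcal/mol: the two values count as about the same. Next, in electronic energy in the gas phase, the change from B3LYP-D3(BJ)/def2-SVP to M06-2X/6-31G(d)//B3LYP-D3(BJ)/def2-SVP raises the barrier, counted from the separated molecules, by 4.7 kcal/mol. Finally, in electronic energy in the gas phase, the change from B3LYP-D3(BJ)/def2-SVP to M06-2X/def2-TZVP//B3LYP-D3(BJ)/def2-SVP raises the barrier, counted from the separated molecules, by 9.0 kcal/mol.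

Where does the step lead? The step shows a reaction energy of -68.3 kcal/mol between the minima at the two ends of the path, in electronic energy at ωB97M-V/def2-TZVP//B3LYP-D3(BJ)/def2-SVP in the gas phase. It also shows a reaction energy of -66.4 kcal/mol between the minima at the two ends of the path, in electronic energy at B3LYP-D3(BJ)/def2-SVP in the gas phase. The calculation adds a reaction energy of -73.5 kcal/mol between the separate, relaxed molecules of the two sides, in electronic energy at ωB97M-V/def2-TZVP//B3LYP-D3(BJ)/def2-SVP in the gas phase. The blind forecast of -65.0 kcal/mol for the reaction energy in electronic energy between the separate, relaxed molecules of the two sides at ωB97M-V/def2-TZVP//B3LYP-D3(BJ)/def2-SVP in the gas phase came out 8.5 kcal/mol too high.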